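In the reaction `CC(C)[C@@H:9]([CH:4]=[CH2:1])[O:3][C:7]#[N:6]>>CC(C)/[CH:9]=[CH:4]\[CH2:1][N:6]=[C:7]=[O:3]`, an isopropyl group and a vinyl group sit on the same carbon, C9, which also carries one hydrogen and the oxygen O3 and is drawn as a stereocentre. The step drawn here, read from left to right, is a [3,3]-sigmatropic rearrangement of an allylic cyanate or thiocyanate to an isocyanate or isothiocyanate. The vinyl group consists of C4, which is bonded to C9 and bears one hydrogen, and the terminal methylene carbon C1, joined to C4 by a double bond. O3 links C9 to C7, and C7 is the carbon of a cyano group whose nitrogen is N6. The reacting atoms thus form an open chain from C1 through C4, C9, O3 and C7 to N6, and the two ends of this chain are the atoms that become joined. N6-C1 forms. O3-C9 breaks. One bond therefore forms and one breaks, and four further bonds change their order. C7-O3 rises to a double bond, and N6-C7 drops from a triple to a double bond. C9-C4 rises to a double bond, and C4-C1 drops to a single bond. At the saddle point the reacting atoms O3, C9, C4, C1, N6 and C7 form a ring of six atoms. C9 carries no oxygen in the product and is a stereocentre there no longer. New in the product are an isocyanate group, in which C7 is doubly bonded to both N6 and O3 and N6 is attached to the methylene carbon C1, and a carbon-carbon double bond that bears the isopropyl group at C9, with that group and C1 drawn cis across it. In this class one molecule passes through the saddle point; level, geometries and harmonic frequencies: B3LYP-D3(BJ)/def2-SVP, gas phase; both barriers count from the reactant at its lowest located minimum. Added here is the change in zero-point energy, the energy that a molecule's vibrations keep even at absolute zero. In electronic energy 15.1 kcal/mol, with zero-point energy 14.3 kcal/mol: this reaction's correction comes to -0.8 kcal/mol. Over 168 counted reactions of the class: a median of -0.9 kcal/mol, -1.4 kcal/mol to -0.6 kcal/mol for four in five. Among these reactions a correction of -0.9 kcal/mol brought the electronic barrier to the one with zero-point energy, within a margin of 0.5 kcal/mol, in at least four cases in five. Here: 14.2 kcal/mol with the median correction, 14.3 kcal/mol by the calculation: 0.1 kcal/mol apart, inside the margin.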